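On the left of `C[S@:4](=O)c1ccoc1.C[C:6](=[O:8])[O:3][OH:1]>>C[S@:4](=O)(c1ccoc1)=[O:1].C[C:6]([OH:8])=[O:3]`, the sulfur S4 bears a methyl group, a doubly bonded oxygen and a furan ring, joined through a ring carbon with one further ring carbon between it and the ring oxygen; in the peracid, O1 bears H1 and is bonded to O3, and O3 is bonded to the carbonyl carbon C6, which bears a methyl group and the doubly bonded O8.

As drawn, from left to right, this step is an oxidation of a sulfoxide to a sulfone by a peracid. The barrier is computed for the neutral sulfoxide and the neutral peracid in the gas phase, so it gives no rate, and this step alone does not show how a sulfoxide compares with its sulfide.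

Two bonds form and two break. S4-O1 forms and O1-O3 breaks: O1 passes from the peracid to the sulfur. O1-H1 breaks and H1-O8 forms: the hydrogen passes from O1 to the carbonyl oxygen O8. At C6, the bond C6-O8 drops to a single bond and O3-C6 rises to a double bond. In the sulfone `C[S:4](=O)(=[O:1])c1ccoc1`, S4 now bears two doubly bonded oxygens beside the methyl group and the ring; in the carboxylic acid `C[C:6](=[O:3])[OH:8]`, C6 bears the doubly bonded O3 and the hydroxyl oxygen O8, which carries the former H1.

The two barriers told here count from the separated molecules; in this class two molecules meet at the saddle point; all at B3LYP-D3(BJ)/def2-SVP, geometries and harmonic frequencies too, as ideal gases at 298.15 K and 1 atm each. From electronic to Gibbs free energy a barrier adds three changes: zero-point energy, thermal enthalpy, and entropy times minus the temperature. In free energy the barrier of this step reads 16.0 kcal/mol, in electronic energy 4.7 kcal/mol: they differ by the correction, +11.3 kcal/mol. +11.3 kcal/mol is the entropy term by itself: where two molecules moved and turned freely, one unit does so at the saddle point, and the rest has become vibration. +11.0 kcal/mol is the median correction over 53 of the class's steps, and +10.4 kcal/mol to +11.7 kcal/mol holds four in five of them; the step told here lies inside that range. For a further step of the class: its electronic barrier plus 11.0 kcal/mol, margin 0.7 kcal/mol: enough in at least four of five counted steps. On this step the rule predicts 15.7 kcal/mol, the calculation finds 16.0 kcal/mol, 0.3 kcal/mol away, inside the margin.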